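Problem. Consider the ring closure `C[C:8](C)=[C:4](O)/[CH:1]=[CH:3]\C>>C[C:8]1(C)[C:4](O)=[CH:1][CH:3]1C`. What barrier does the calculation give for it, and where along the path does the transition state lie? The convention for the answer is this: the level is B3LYP-D3(BJ)/def2-SVP in the gas phase and the energies are given in electronic energy, unless something else is named; a barrier is counted from the minimum at the reactant end of the path.

Solution. Begin with what the drawn structures show. The reactant `C/[CH:3]=[CH:1]\[C:4](O)=[C:8](C)C` is an open chain in which C8, C4, C1 and C3 stand in a row, with double bonds drawn between C8 and C4 and between C1 and C3. C4 bears the hydroxyl group, C8 bears two methyl groups, and C3 bears one. The product `C[CH:3]1[CH:1]=[C:4](O)[C:8]1(C)C` is a ring of four carbon atoms. The chain ends are joined, so C8-C3 forms. Within the chain, C4-C8 drops to a single bond, C4-C1 rises to a double bond, and C1-C3 drops to a single bond. The reacting atoms at the transition state make up a ring of four atoms.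

What has to be known next? Does all of this happen in a single event, or is there a pause on the way? At this level, the path runs in one stage.

How far has the new bond come at the top of the path? A word on terms is needed here: by bond order is meant the Wiberg bond order in the IAO basis, by charge the IAO charge. The transition state has a C8-C3 distance of 2.26 Å at the transition state, and C8-C3 has covered 51% of the way to its product bond order. What has become of the chain bonds at that point? The calculation gives C4-C8 with a bond order of 1.27, C4-C1 with a bond order of 1.49 and C1-C3 with a bond order of 1.35. As for the place of the summit along the path, the saddle point is central.

What does the climb cost? This level of theory gives a 45.9 kcal/mol barrier.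

In short: a barrier of 45.9 kcal/mol at B3LYP-D3(BJ)/def2-SVP; a central transition state.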